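Which bonds have to change, atom by atom, in `C[C:8]1=[C:4](C(=O)C(F)(F)F)[C:6](=[O:2])[C:1](=[O:10])[N:5]1C>>C/[C:8]([C:4](C(=O)C(F)(F)F)=[C:6]=[O:2])=[N:5]\C.[C-:1]#[O+:10]`?

Two bonds have to break, N5-C1 and C1-C6, and no bond forms between atoms that were unbound on the left. The step drawn here, read from left to right, is a loss of carbon monoxide from a pyrrole-2,3-dione to an imidoylketene.

The reactant `C[C:8]1=[C:4](C(=O)C(F)(F)F)[C:6](=[O:2])[C:1](=[O:10])[N:5]1C` is a five-membered ring of one nitrogen and four carbons. Going round it, N5 is bonded to C1, C1 to C6, C6 to C4, C4 to C8, and C8 back to N5. C4-C8 is the double bond of the ring. C1 and C6 are neighbouring carbonyl carbons: O10 is double-bonded to C1 and O2 to C6, and C1 is also the amide carbon on N5. A methyl group sits on N5, a second methyl group sits on C8, and a trifluoroacetyl group sits on C4.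

The right side holds two molecules. One is the open chain `C/[C:8]([C:4](C(=O)C(F)(F)F)=[C:6]=[O:2])=[N:5]\C`, and the other is `[C-:1]#[O+:10]`, carbon monoxide built from C1 and O10. Both broken bonds end at C1, the atom that stood between N5 and C6 in the ring. The chain runs N5, C8, C4, C6, O2. N5-C8 rises to a double bond, which makes N5 an imine nitrogen. C4-C8 drops to a single bond. C6-C4 rises to a double bond, and C6 bears two double bonds as drawn, one to C4 and one to O2. C1-O10 rises to a triple bond, with a formal negative charge on C1 and a formal positive charge on O10.

One set of geometries, optimised at B3LYP-D3(BJ)/def2-SVP, serves both levels; all energies are electronic energies in the gas phase; each reaction energy is taken between the separate, relaxed molecules of the two sides. This step's reaction energy is 42.5 kcal/mol at B3LYP-D3(BJ)/def2-SVP and 31.3 kcal/mol at ωB97M-V/def2-TZVP, a shift of -11.2 kcal/mol. In this class, with 226 steps counted, the median shift is -10.5 kcal/mol and eight of ten fall between -11.2 kcal/mol and -9.6 kcal/mol; this step, one of those counted, lies at the lower end of that span. For a further step of this class, the class's rule gives that step's reaction energy at ωB97M-V/def2-TZVP as the one at B3LYP-D3(BJ)/def2-SVP less 10.5 kcal/mol; 0.9 kcal/mol is the margin, as far as that span reaches from the median; what the margin covers is the shift's spread among the counted steps, not the error of either level. For this step the rule yields 42.5 kcal/mol less 10.5 kcal/mol, that is 32.0 kcal/mol; the value computed at ωB97M-V/def2-TZVP is 31.3 kcal/mol, 0.7 kcal/mol away, inside the margin.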